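`C[C@@H:2]1[C:5](=O)[O:4][CH2:8][CH:7]=[C:6]1Cl`

Groups at the reacting atoms, straight off the drawing: a methyl group and one hydrogen on C2, the chlorine on C6, one hydrogen on C7, two hydrogens on C8, and the carbonyl oxygen on C5: `C[C@@H:2]1[C:5](=O)[O:4][CH2:8][CH:7]=[C:6]1Cl>>C/[CH:2]=[C:6](/Cl)[CH:7]=[CH2:8].O=[C:5]=[O:4]`. As drawn, from left to right, this step is a retro-hetero-Diels-Alder loss of carbon dioxide from a 3,6-dihydro-2-pyranone to a diene.

The reactant is a single ring of six atoms. Going round: C2, C5, O4, C8, C7, C6, and back to C2. O4 is the ring oxygen, singly bonded to the carbonyl carbon C5 and to the methylene carbon C8, so C5 and O4 belong to a cyclic ester. The only double bond in the ring is C6-C7. C2 stands between the carbonyl carbon and the chlorine-bearing carbon, and it is a stereocentre with its configuration drawn.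

Two ring bonds break in this step: C2-C5 and C8-O4. Those are exactly the two bonds that tie the ester unit into the ring, so C5, its carbonyl oxygen and O4 come away as one small molecule, carbon dioxide, in which O4-C5 rises to a double bond. No bond forms between atoms that were apart in the reactant: every other change is a change of order along the four carbons left behind. There, C2-C6 rises to a double bond, C7-C8 rises to a double bond, and C6-C7 drops to a single bond. The carbon-chlorine bond and the bond to the methyl group stay as they are.

One molecule goes in and two come out. What is new in the open chain is the pair of double bonds joined through C6-C7: C2 is now a flat alkene carbon and its stereocentre is gone, C8 is a terminal methylene, and the methyl group is drawn trans to the chlorine across C2-C6.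

In this class one molecule passes through the saddle point; level, geometries and harmonic frequencies: B3LYP-D3(BJ)/def2-SVP; an ideal gas, 298.15 K, 1 atm; barriers count from the reactant at its lowest located minimum. Added here are the changes in zero-point energy and thermal enthalpy and the entropy term, which is minus the temperature times the change in entropy. A correction of -2.5 kcal/mol leads from 44.1 kcal/mol in electronic energy to 41.6 kcal/mol in free energy. The entropy term alone comes to -0.1 kcal/mol: a single molecule keeps its translation and nearly all its rotation on the way to the saddle point. Over 491 counted reactions of the class: a median of -2.2 kcal/mol, -2.9 kcal/mol to -1.4 kcal/mol for four in five; here it lies inside that range. What to try on a further reaction of the class: take off 2.2 kcal/mol, allow a margin of 0.8 kcal/mol; at least four cases in five stayed inside that. Here: 44.1 kcal/mol less 2.2 kcal/mol leaves 41.9 kcal/mol, against 41.6 kcal/mol computed: 0.3 kcal/mol apart, inside the margin.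

How often such an estimate holds was counted on some computed cases of the class; for further cases it may hold less often.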